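`C[C:2]#[N+:1][N-:7][C:10](c1cccc(F)c1)=[C:6](C)[CH3:8]`

The bonds to make and break are H8-C2 and H8-C8, and they stand in the reaction `C[C:2]#[N+:1][N-:7][C:10](c1cccc(F)c1)=[C:6](C)[CH3:8]>>C/[CH:2]=[N:1]/[N:7]=[C:10](/c1cccc(F)c1)[C:6](C)=[CH2:8]`. As drawn, from left to right, this step is a [1,6] shift of hydrogen from a methyl group, cis to the dipole on the far carbon of the vinyl group, to the nitrile carbon of an N-vinyl nitrile imine, giving an azine. This shift is one of two rival steps of this nitrile imine, and this calculation does not show it to beat the other, ring closure to a 4H-pyrazole.

On the left stands a single neutral molecule, the nitrile imine, an open chain with a formal plus charge on N1 and a formal minus charge on N7. A fluorophenyl group, with its fluorine meta to the point of attachment, sits on the vinyl carbon C10. On the right stands a single neutral molecule as well, the azine, an isomer of the nitrile imine, and it has no formal charges. H8 and its two bonds belong to the two ends of the six-atom chain C8, C6, C10, N7, N1, C2. C8 is one of the two methyl carbons on C6, and H8-C8 breaks. C8 has three hydrogens on the left and two on the right, a methylene end. C2 is the nitrile carbon and bears a methyl group; it has no hydrogen on the left, and H8-C2 is the new bond. N1-C2 is drawn triple on the left and double on the right. C8-C6 rises to a double bond, and C6-C10 drops to a single bond. C10-N7 rises to a double bond.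

Throughout this class one molecule becomes another; a reaction energy here is the product side's energy less the reactant side's, taken between the reactant and the product, each at its lowest located minimum; the level is B3LYP-D3(BJ)/def2-SVP in the gas phase, for geometries and harmonic frequencies too. A correction of +0.6 kcal/mol leads from this step's reaction energy of -21.0 kcal/mol in electronic energy to -20.4 kcal/mol with zero-point energy. Every vibration keeps some energy even at absolute zero, its zero-point energy, and the correction is the change of that energy; the number of molecules stays the same, so no free motion is traded for vibration: the correction comes from vibrations that have grown stiffer or softer. For the 17,607 computed steps of whatever class in which one molecule becomes another, the largest with 26 non-hydrogen atoms, the middle one of the corrections is 0.0 kcal/mol; four in five stay between -0.9 kcal/mol and +1.9 kcal/mol; without a class to go by, the rule by the count of molecules gives the estimate: the electronic reaction energy itself, with a margin of 1.9 kcal/mol. +0.7 kcal/mol is the median correction of 99 counted steps of this one class; four in five of them lie from +0.3 kcal/mol to +1.0 kcal/mol; this step lies inside that range. The reaction energy with zero-point energy of a further step of this class is estimated as its electronic reaction energy plus 0.7 kcal/mol, the margin being 0.4 kcal/mol, that range's farthest reach from its median, which covers at least four in five of the counted steps; what the margin covers is the correction's spread, not the error of a reaction energy; the class's margin, 0.4 kcal/mol, is more than half of its median correction's 0.7 kcal/mol: the class's rule tells the sign of the correction rather than its size. This step by the count of molecules: -21.0 kcal/mol unchanged, against -20.4 kcal/mol from the calculation, a gap of 0.6 kcal/mol, inside the count's margin of 1.9 kcal/mol. By the class's rule the estimate is -21.0 kcal/mol plus 0.7 kcal/mol, or -20.3 kcal/mol: a gap of 0.1 kcal/mol to the computed -20.4 kcal/mol, inside that rule's margin of 0.4 kcal/mol; on this step the class's rule is the closer of the two.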